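`C[SiH2:8][CH2:4]/[CH:5]=[CH:1]/c1ccc(F)cc1`

How far does swapping one group on C1 move the barrier?

Structures first, for later me. The 4-fluorophenyl member: `C[SiH2:8][CH2:4]/[CH:5]=[CH:1]/c1ccc(F)cc1>>C[SiH2:8][C@H:1](c1ccc(F)cc1)[CH:5]=[CH2:4]`. The propanoyl member: `CCC(=O)/[CH:1]=[CH:5]/[CH2:4][SiH2:8]C>>CCC(=O)[C@H:1]([CH:5]=[CH2:4])[SiH2:8]C`. Both start with Si8 on C4, a methylene carbon beside the double bond C5-C1, and both carry a methyl group on silicon. Si8-C1 forms, Si8-C4 breaks, C4-C5 rises to a double bond and C5-C1 drops to a single bond. The one difference between the members is the group on C1: 4-fluorophenyl in one, propanoyl in the other. That carbon gains a bond to Si8 in this step. The swap sits directly on a reacting atom.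

Open points: does the barrier move at all, and in which direction? Does the bond arriving at C1 change its standing against the bond leaving C4? Do the charges on the two end carbons differ? Where does each step end?

Energies now. The setting, unless another is named: electronic energy, ωB97M-V/def2-TZVP//B3LYP-D3(BJ)/def2-SVP, the gas phase, with a barrier measured from the reactant at its lowest located minimum. Across the pair, from the 4-fluorophenyl member to the propanoyl member the barrier in electronic energy above the reactant at its lowest located minimum at ωB97M-V/def2-TZVP//B3LYP-D3(BJ)/def2-SVP in the gas phase goes down by 5.8 kcal/mol, from 47.1 kcal/mol to 41.3 kcal/mol. Beside these stands a second pair of barriers: the barrier in electronic energy above the reactant at its lowest located minimum at B3LYP-D3(BJ)/def2-SVP in the gas phase for the propanoyl member, 42.3 kcal/mol, is lower than that for the 4-fluorophenyl member, 47.9 kcal/mol.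

On to each transition state. The charges are IAO charges and the bond orders are of Wiberg's kind, in the IAO basis, at B3LYP-D3(BJ)/def2-SVP. The propanoyl one is s-cis: the non-reacting carbonyl group on C1 has its oxygen on the same side of its bond to C1 as the double bond C5-C1. The swapped group stands on C1. The bond to ask about then is Si8-C1, set against Si8-C4. Which has come further in each member? At the transition state of the 4-fluorophenyl member, Si8-C1 is less advanced than Si8-C4. In the other member, at the transition state of the propanoyl member, Si8-C4 is further along than Si8-C1. Where on the path does the saddle point stand? The transition state is central in both members. Side by side, the two members are about the same in the mean share of their change in bond order that the two forming and breaking bonds have made, the charge on Si8 and the synchronicity, all at the transition state.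

The differences I want to remember are on the end carbons. At the carbon bearing the swapped group, the charge on C1 at the transition state of the propanoyl member, -0.33 e, is more negative than that at the transition state of the 4-fluorophenyl member, -0.26 e. At the methylene end, the charge on C4 at the transition state of the 4-fluorophenyl member, -0.42 e, is more negative than that at the transition state of the propanoyl member, -0.37 e.

Where does each step end? The reaction energy in electronic energy between the reactant and the product, each at its lowest located minimum at ωB97M-V/def2-TZVP//B3LYP-D3(BJ)/def2-SVP in the gas phase for the propanoyl member, 1.8 kcal/mol, is lower than that for the 4-fluorophenyl member, 4.2 kcal/mol.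

Does the charge on C4 at the transition state go along with the barrier here?

In this pair the lower barrier in electronic energy above the reactant at its lowest located minimum at ωB97M-V/def2-TZVP//B3LYP-D3(BJ)/def2-SVP in the gas phase goes with the less negative charge on C4 at the transition state.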